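How high is the barrier for this hydride shift? Start with the drawing.

`C#CC[C@@H]1C[C@H](n2cccc2[C:1](CC)=[O:5])C(=O)O1.[RuH2:6]<-1<-2(<-[P](CC[NH:3]1CC[P]2(C)C)(C)C)<-[C-]#[O+]>>C#CC[C@@H]1C[C@H](n2cccc2[C@H:1](CC)[O-:5])C(=O)O1.[RuH+:6]<-1<-2(<-[P](C)(C)CC[NH:3]2CC[P]1(C)C)<-[C-]#[O+]`

What happens here is the shift of a hydride from a pincer complex of ruthenium to a carbonyl group, as far as the ion pair. At the start Ru6 bears carbon monoxide and an amine pincer with two dimethylphosphino arms. Ru6 also carries H6 and a second hydride, while N3 of the pincer carries H3, and the ketone carbon C1 bears O5, an ethyl group and a ring that holds a nitrogen. Behind both geometries and energies stands a neural network potential named OrbMol v2. The two drawn molecules lie together as a single complex at the start. By the drawing, C1-H6 forms while Ru6-H6 breaks.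

The forecaster was given the structures, the type of step, the method and a remark on the start, but no number. The forecaster reasoned that the second hydride, sitting across the metal from H6, strongly activated H6, and that the carbon monoxide took back some electron density without cancelling this push. It judged that the small phosphino arms let the ketone approach without steric strain, and that H3 could hold O5 by a hydrogen bond and stabilise the charge building on oxygen. It regarded the ketone as a modest acceptor, reasoning that the neighbouring ring donated electron density into C1 and that reduction would lose this conjugation. It also weighed the hindrance and donation of the ethyl group against slight inductive help from the distant cyclic ester, and expected a moderate barrier, above that of an aldehyde. It reasoned that separating charge in the gas phase cost energy, yet judged the product only modestly uphill, with the alkoxide held tightly to the cationic metal fragment by the hydrogen bond and electrostatic attraction. It therefore expected a somewhat late saddle point near the ion pair, with the new carbon-hydrogen bond well formed but still long and the metal keeping significant contact with the migrating hydride.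

Here is what the calculation found. OrbMol v2 aims to copy ωB97M-V/def2-TZVPD; a small network trained at this level on similar steps corrected the electronic energies. Zero-point energy is not part of the electronic energies, and a hydrogen moves in this step. Energies are gas-phase electronic energy, counted from the first minimum. The answer to the opening question is a 5.1 kcal/mol barrier. The barrier counts from one conformer and arrangement of the partners, and a lower one may exist. For the barrier the guess came to 12.0 kcal/mol, 6.9 kcal/mol too high. The second minimum sits 1.5 kcal/mol above the first, which leaves 3.6 kcal/mol for the reverse step. The forecast of 7.0 kcal/mol for the end minus the start came out 5.5 kcal/mol too high.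

Now turn to the geometry. C1-H6 is 1.61 Å in the transition state. On C1-H6 in the transition state the forecaster said 1.60 Å, which is 0.01 Å too short. Ru6-H6 is 1.75 Å in the transition structure. The guess of 1.88 Å for Ru6-H6 in the transition state proved 0.13 Å too long. The angle Ru6-H6-C1 measures 149° in the transition state, and O5-C1 is 1.26 Å at the transition state. O5···H3 measures 1.73 Å at the transition state, and N3-H3 measures 1.04 Å in the transition structure. The angle N3-H3-O5 is 161° in the transition state, and Ru6-N3 comes to 2.18 Å at the saddle. At the end H6 still bridges to Ru6, although the drawing gives no bond. H3 stays on N3, and at the end it holds O5 in an ion pair, and its own move was not followed. No bond lengths are given for the start and the end, as too few were checked. Only this one step of the cycle was calculated.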